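I begin with what the forecaster could see. It saw the structures and the bonds that change. It saw no number from the calculation. I put the same drawing down: `Br/[CH:9]=[CH:2]/[CH:5]=[CH2:7].CO[C:6]1=[CH:4]CCC1=O>>CO[C@@:6]12C(=O)CC[C@@H:4]1[CH2:7][CH:5]=[CH:2][C@@H:9]2Br`. As drawn, from left to right, this step is a Diels-Alder reaction. Partner A is `[CH2:7]=[CH:5]/[CH:2]=[CH:9]/Br`, which bears C2, C5, C7 and C9, and partner B is `CO[C:6]1=[CH:4]CCC1=O`, which bears C4 and C6.

I read the structures. Partner A is a chain of four carbons. C7 is its methylene end. C9 is its other end and carries bromine. Partner B is a ring of five atoms. C6 carries the methoxy group and is bonded to the ring's carbonyl carbon. C4 carries one hydrogen. Two bonds form, C7-C4 and C9-C6. C4-C6 drops to a single bond. C7-C5 and C2-C9 drop to single bonds, and C5-C2 rises to a double bond. A new six-membered ring closes.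

Now the forecaster's reasoning. The forecaster reasoned that C4 would be the electrophilic end of the conjugated ketone. It reasoned that the bare methylene end at C7 would be nucleophilic. It expected that contact to be the easy one. The forecaster judged that C9-C6 would trail. Bromine on C9 should weigh on that contact. The methoxy group on C6 should weigh on it too. It expected a tight C7-C4 and a stretched C9-C6.

The barrier came next. Building a quaternary carbon at C6 should cost energy. The load of bromine and methoxy at the trailing bond should cost more. Bringing two molecules together should add to that. A diene with limited activation should push the same way. The forecaster reasoned that the barrier would be high on these counts. With one bond developed and the other just begun, overall progress should sit in the middle. The forecaster concluded that the transition state would be central.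

Now the calculation. How far apart are the two ends at the saddle point? I take the methylene end. The optimised structure has C7-C4 measuring 2.00 Å at the transition state. The forecast of 2.15 Å for C7-C4 proved 0.15 Å too long, which counts as a hit. The bromine end shows C9-C6 measuring 2.74 Å. The forecast of 2.60 Å for C9-C6 proved 0.14 Å too short, which counts as a hit. Where do these two contacts finish? The closed ring has C7-C4 measuring 1.53 Å at the product end of the path and C9-C6 measuring 1.55 Å.

Lengths alone leave me short, so I turn to the electrons. Charges are IAO charges and bond orders are Wiberg bond orders in the IAO basis, at B3LYP-D3(BJ)/def2-SVP. At the saddle point I read C7-C4 with a bond order of 0.50 at the transition state, beside C9-C6 with a bond order of 0.14. In the chain of partner A I find C7-C5 with a bond order of 1.40, C5-C2 with a bond order of 1.34 and C2-C9 with a bond order of 1.57. The ring of partner B has C4-C6 with a bond order of 1.33. I commit to the progress figures: C7-C4 stands at 50% of its change in bond order, and C9-C6 stands at 15% of its change in bond order. The two forming bonds have made 32% of their change in bond order on average. On the look of the saddle point, the blind forecast that the transition state would be central does not hold: the transition state is early.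

Energy is all that remains. Energies are given in free energy (harmonic, 1 M) at ωB97M-V/def2-TZVP//B3LYP-D3(BJ)/def2-SVP in the gas phase and a barrier is counted from the separated molecules, unless something else is named. The whole step has a reaction energy that comes to -19.5 kcal/mol between the separate, relaxed molecules of the two sides, in free energy (harmonic, 1 M) at ωB97M-V/def2-TZVP//B3LYP-D3(BJ)/def2-SVP in the gas phase. What does it cost to reach the saddle point? I split that cost into distortion and interaction. The 17.2 kcal/mol of electronic energy to distort partner A, the 11.7 kcal/mol of electronic energy to distort partner B and the electronic interaction energy of -19.6 kcal/mol between them add up to the barrier of 9.3 kcal/mol in electronic energy above the separated molecules at B3LYP-D3(BJ)/def2-SVP in the gas phase. Now I go to free energy, method by method. The barrier in free energy (harmonic, 1 M) above the separated molecules in the gas phase, always with the saddle point and the minima on both sides as optimised at B3LYP-D3(BJ)/def2-SVP, comes to 23.1 kcal/mol at B3LYP-D3(BJ)/def2-SVP, 28.8 kcal/mol at B3LYP-D3(BJ)/def2-TZVP, 22.0 kcal/mol at PBE0-D3(BJ)/def2-SVP, 33.5 kcal/mol at ωB97X-D/def2-TZVP and 33.1 kcal/mol at ωB97M-V/def2-TZVP. The blind forecast of 30.0 kcal/mol for the barrier in free energy (harmonic, 1 M) above the separated molecules at ωB97M-V/def2-TZVP//B3LYP-D3(BJ)/def2-SVP in the gas phase proved 3.1 kcal/mol too low.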